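The five-membered ring of `O=[S:1]1(=O)[CH2:5][CH:6]=[CH:4][C@H:2]1c1ccc(Cl)cc1` holds a sulfonyl sulfur, S1, bonded to two carbons. C2 carries a chlorophenyl group, C5 is a plain methylene, and C4 and C6 share the ring double bond.

Which bonds must change? C5-S1 and C2-S1 break, and sulfur dioxide leaves as `O=S=O`. C5-C6 rises to a double bond, C4-C2 rises to a double bond, and C6-C4 drops to a single bond. The carbon chain stays behind as the diene `[CH2:5]=[CH:6]/[CH:4]=[CH:2]/c1ccc(Cl)cc1`, with the chlorophenyl group still on C2.

How high should the climb be? The forecaster reasoned that both carbon-sulfur bonds would break in a single pericyclic step. It expected partial charge or radical character on C2 to spread into the chlorophenyl ring. Conjugation with the arene should then bring the saddle point down, compared with the parent ring lacking the aryl group.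

And the balance of the two sides? The forecaster reasoned that two bonds to sulfur would be traded for the double bonds of a conjugated diene and a very stable sulfur dioxide molecule. It expected conjugation with the arene to add stabilization, and it settled on a negative reaction energy.

What follows is electronic energy at ωB97M-V/def2-TZVP on geometries from B3LYP-D3(BJ)/def2-SVP in the gas phase wherever nothing else is named, with each barrier counted from the reactant at its lowest located minimum. The calculation finds a barrier of 29.4 kcal/mol in electronic energy above the reactant at its lowest located minimum at ωB97M-V/def2-TZVP//B3LYP-D3(BJ)/def2-SVP in the gas phase. The blind forecast of 31.0 kcal/mol for the barrier in electronic energy above the reactant at its lowest located minimum at ωB97M-V/def2-TZVP//B3LYP-D3(BJ)/def2-SVP in the gas phase was 1.6 kcal/mol too high, which counts as a hit.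

For the two sides, the computed result is a 13.6 kcal/mol reaction energy in electronic energy between the separate, relaxed molecules of the two sides at ωB97M-V/def2-TZVP//B3LYP-D3(BJ)/def2-SVP in the gas phase. The blind forecast of -4.0 kcal/mol for the reaction energy in electronic energy between the separate, relaxed molecules of the two sides at ωB97M-V/def2-TZVP//B3LYP-D3(BJ)/def2-SVP in the gas phase was 17.6 kcal/mol too low.

What of the other possible start? The path's own end gives a barrier of 29.4 kcal/mol in electronic energy above the minimum at the reactant end of the path at ωB97M-V/def2-TZVP//B3LYP-D3(BJ)/def2-SVP in the gas phase.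

What does the method do to one and the same saddle point? The barrier in electronic energy above the reactant at its lowest located minimum in the gas phase, always with the saddle point and the minima on both sides as optimised at B3LYP-D3(BJ)/def2-SVP, comes to 15.6 kcal/mol at B3LYP-D3(BJ)/def2-SVP, 17.8 kcal/mol at B3LYP-D3(BJ)/6-31G(d), 26.7 kcal/mol at PBE0-D3(BJ)/def2-TZVP and 29.4 kcal/mol at ωB97M-V/def2-TZVP. Shift by shift, set against B3LYP-D3(BJ)/def2-SVP, B3LYP-D3(BJ)/6-31G(d)//B3LYP-D3(BJ)/def2-SVP raises the barrier, counted from the reactant at its lowest located minimum, by 2.2 kcal/mol, both in electronic energy in the gas phase. In the same way, set against B3LYP-D3(BJ)/def2-SVP, PBE0-D3(BJ)/def2-TZVP//B3LYP-D3(BJ)/def2-SVP raises the barrier, counted from the reactant at its lowest located minimum, by 11.1 kcal/mol, both in electronic energy in the gas phase.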